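`Br[C:2]([CH:9]=[CH2:5])=[CH2:7].O=C/[CH:6]=[CH:4]/C(F)(F)F`

Put yourself in the seat of somebody who has only the two drawn structures. The forecaster thought at once of a ring closure in which both new bonds are made in a single event. The forecaster reasoned that the aldehyde group and the trifluoromethyl group would both pull electron density out of the double bond between them. It reasoned that this should keep the barrier moderate, although the bromine atom was thought to be only a weak donor that would dampen the other molecule a little.

What about the two new bonds? The forecaster expected them to be unequal. It reasoned that the carbon bearing the trifluoromethyl group would be the more electrophilic site, and that the methylene end next to the bromine-bearing carbon should be best able to feed it. The forecaster therefore expected C7-C4 to be the shorter contact and C5-C6 to trail at a greater distance. The forecaster judged that a saddle point with both contacts still long would sit midway between the two sides.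

Now to the structures themselves, with names you can keep: partner A is `[CH2:5]=[CH:9][C:2](=[CH2:7])Br`, which bears C2, C5, C7 and C9, and partner B is `O=C/[CH:6]=[CH:4]/C(F)(F)F`, which bears C4 and C6. The whole change reads `Br[C:2]([CH:9]=[CH2:5])=[CH2:7].O=C/[CH:6]=[CH:4]/C(F)(F)F>>O=C[C@@H:6]1[CH2:5][CH:9]=[C:2](Br)[CH2:7][C@H:4]1C(F)(F)F`. As drawn, C5-C6 forms and C7-C4 forms, so a six-membered ring closes in the product. Inside it, C9-C2 rises to a double bond, while C2-C7, C5-C9 and C4-C6 drop to single bonds. At the saddle point the reacting atoms form a ring of six atoms, in the exo arrangement, with the aldehyde's carbonyl group s-cis to the reacting double bond beside it.

How long are the two contacts at that point? Take the one at the bromine side of partner A to begin with. The optimised saddle point has C7-C4 at 2.10 Å at the transition state. On this length, the forecast of 2.12 Å for C7-C4 is 0.02 Å longer than the calculated value and counts as a hit. The other contact appears with C5-C6 at 2.55 Å. The forecast of 2.42 Å for C5-C6 is 0.13 Å shorter than the calculated value and counts as a hit.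

How far along is the bond making? You need a convention here: by bond order is meant the Wiberg bond order in the IAO basis, by charge the IAO charge, at B3LYP-D3(BJ)/def2-SVP. By that count, C7-C4 stands at 43% of its change in bond order at the transition state, and C5-C6 stands at 23% of its change in bond order. Across the pair, on average the two forming bonds stand at 33% of their change in bond order. As to where the saddle point lies between the two sides, the blind forecast that the transition state would be central does not hold: the transition state is early.

That leaves the height of the climb. A word on conventions comes before it: the level is ωB97M-V/def2-TZVP//B3LYP-D3(BJ)/def2-SVP in the gas phase and the energies are given in electronic energy with zero-point energy, unless something else is named; a barrier is counted from the separated molecules. Splitting the energy between the two molecules, the 16.6 kcal/mol of electronic energy to distort partner A, the 11.7 kcal/mol of electronic energy to distort partner B and the electronic interaction energy of -21.6 kcal/mol between them add up to the barrier of 6.7 kcal/mol in electronic energy above the separated molecules at B3LYP-D3(BJ)/def2-SVP in the gas phase. The product side is reached with a reaction energy in electronic energy with zero-point energy between the separate, relaxed molecules of the two sides at ωB97M-V/def2-TZVP//B3LYP-D3(BJ)/def2-SVP in the gas phase that comes to -45.4 kcal/mol. And how high is the saddle point itself? The calculation arrives at a 16.5 kcal/mol barrier in electronic energy with zero-point energy above the separated molecules at ωB97M-V/def2-TZVP//B3LYP-D3(BJ)/def2-SVP in the gas phase. Set against that number, the blind forecast of 19.5 kcal/mol for the barrier in electronic energy with zero-point energy above the separated molecules at ωB97M-V/def2-TZVP//B3LYP-D3(BJ)/def2-SVP in the gas phase lies 3.0 kcal/mol over the calculated value.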